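`CC(C)/[CH:1]=[S+:3]/[O-:6].C1CC1[CH:8]=[CH2:4]>>CC(C)[C@@H:1]1[S:3][O:6][CH2:4][C@H:8]1C1CC1`

`CC(C)/[CH:1]=[S+:3]/[O-:6].Brc1ccc([CH:8]=[CH2:4])cc1>>CC(C)[C@@H:1]1[S:3][O:6][CH2:4][C@H:8]1c1ccc(Br)cc1`

Taken from left to right as drawn, the one reaction is a 1,3-dipolar cycloaddition of a sulfine (a thiocarbonyl oxide) to an alkene and so is the other.

One group is swapped: the cyclopropyl member has a cyclopropyl group on C8, and the 4-bromophenyl member has a 4-bromophenyl group on that same atom. The left-hand side of each member holds two separate molecules. The first, shared by both members, is the sulfine: an isopropyl group and a hydrogen on C1, a double bond C1-S3, a formal positive charge on S3 and a formal negative charge on O6. The second is the alkene, with a double bond C8-C4; C4 is the methylene end, and C8 carries the swapped group.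

The right-hand side of each member is one neutral molecule with a five-membered ring, which runs C1, S3, O6, C4, C8 and back to C1. For both members the same changes apply. Two bonds form, C1-C8 and O6-C4. C1-S3 drops to a single bond, and so does C8-C4. The formal charges on S3 and O6 are gone.

The swapped group sits directly on C8 on both sides, so it stands on an atom whose bonds change: an alkene carbon on the left, a ring carbon on the right. In the 4-bromophenyl member the bromine is further off, at the para position of the benzene ring, counted from the ring carbon bonded to C8.

Two reaction energies within 1.0 kcal/mol of each other are too close to call; otherwise the more negative one is named as the lower; the structures of reactants and products were optimised once, in the gas phase, and both media use them; a reaction energy is, for both members, the difference between the separate, relaxed molecules of the two sides, left-hand side subtracted from right-hand side; neither the kind of energy nor the level changes: each number is an electronic reaction energy at B3LYP-D3(BJ)/def2-SVP.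

The reaction energies in the gas phase are -43.5 kcal/mol (the cyclopropyl member) and -42.2 kcal/mol (the 4-bromophenyl member), so that the cyclopropyl member lies 1.3 kcal/mol lower.

Taken in a conductor-like polarizable continuum model of acetonitrile, the reaction energy is -40.1 kcal/mol in the cyclopropyl member's case and -38.7 kcal/mol in the 4-bromophenyl member's: a difference of 1.4 kcal/mol, and the cyclopropyl member lies lower.

The difference, the 4-bromophenyl member's reaction energy less the cyclopropyl member's, is itself a reaction energy: that of a formal exchange, the 4-bromophenyl member's reaction run forwards and the cyclopropyl member's run backwards.

Between the gas phase and the conductor-like model of acetonitrile the shifts in reaction energy are +3.4 kcal/mol for the cyclopropyl member, +3.5 kcal/mol for the 4-bromophenyl member; the difference between the two changes by 0.1 kcal/mol, from +1.3 kcal/mol to +1.4 kcal/mol.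

For 480 pairs from 376 reactions of the class, the median sizes are 3.4 kcal/mol for the shift of a reaction energy and 0.6 kcal/mol for the change of a difference; in eight pairs out of ten the change stays at 1.1 kcal/mol or less; a lower member is named in the gas phase in 374 pairs; in the conductor-like model of acetonitrile that member stays lower in 338, gives way in none, and the call is too close in 36; that count includes this pair.

Given a further pair from this class, take the difference in the conductor-like model of acetonitrile to be its value in the gas phase: within 1.1 kcal/mol of that value eight times out of ten; of the 374 ranked pairs the ranking survives in 338; one reaction energy alone shifts by 3.4 kcal/mol in the median, at least double the 0.6 kcal/mol of a difference; agreement between the two settings is counted; the accuracy of the continuum model is a separate matter.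

Carried over unchanged, this pair's difference would be off by 0.1 kcal/mol, within the 1.1 kcal/mol allowed; and the cyclopropyl member keeps the lower reaction energy from the gas phase to the conductor-like model of acetonitrile.

How often such an estimate holds was counted on some computed cases of the class; for further cases it may hold less often.

The def2-SVP basis is too small for the bonds of oxidised sulfur. B3LYP-D3(BJ)/def2-SVP puts the gas-phase reaction energies too low: on the same geometries ωB97M-V/def2-TZVP gives -35.2 kcal/mol for the cyclopropyl member and -33.7 kcal/mol for the 4-bromophenyl member.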